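Student: Can you walk me through what happens when these two molecules join?

Tutor: Gladly. Let us start from the drawing, which is all we need at the outset: `[CH:3]#[N+:7][S-:4].Cc1cccc(/[CH:2]=[N:5]/C)c1>>Cc1cccc([C@@H:2]2[CH:3]=[N:7][S:4][N:5]2C)c1`. Take the first partner, `[CH:3]#[N+:7][S-:4]`. Besides its triple bond to N7, C3 carries one hydrogen. N7 bears the formal positive charge and is joined to S4, which bears the formal negative charge and ends the chain. Now the second partner, `Cc1cccc(/[CH:2]=[N:5]/C)c1`. C2 carries one hydrogen and a benzene ring, and that ring has a methyl group in the meta position. C2 is doubly bonded to N5, and N5 carries a methyl group of its own.

As drawn, from left to right, this step is a 1,3-dipolar cycloaddition of a nitrile sulfide to an imine. This way round is computed here as a rival to the other one; whether partners of these two kinds take it in an experiment is not said here.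

Now compare the two sides of the drawing. The product, `Cc1cccc([C@@H:2]2[CH:3]=[N:7][S:4][N:5]2C)c1`, holds a ring of five atoms. Walk round that ring and you meet C2, C3, N7, S4 and N5, and then C2 again. Two new bonds must form for that. C3-C2 forms and links the two carbon atoms of the partners. S4-N5 forms and links the sulfur end of one partner to the nitrogen of the other. C2-N5 drops to a single bond. C3-N7 is drawn triple on the left of the arrow and double on the right. The formal charges on N7 and S4 are gone from the drawn product. The benzene ring and the two methyl groups come through unchanged as drawn. What the drawing leaves open is the path itself: the height of the climb and the place of the transition state along it.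

For the calculation, the level is B3LYP-D3(BJ)/def2-SVP in the gas phase and the energies are given in electronic energy, unless something else is named; a barrier is counted from the complex of the two partners. Also, bond orders are Wiberg bond orders in the IAO basis. The atoms to watch on the climb are C3 with C2 and S4 with N5. In the calculation, at 25% of the stretch of the path in which the bonds change the electronic energy at B3LYP-D3(BJ)/def2-SVP in the gas phase is 15.5 kcal/mol above the complex of the two partners, with C3-C2 at 2.34 Å (bond order 0.16), S4-N5 at 2.64 Å (0.14).

Where does the transition state lie? The transition state lies at 42% of the stretch of the path in which the bonds change. How high does that point stand? The calculation finds a barrier of 18.6 kcal/mol in electronic energy above the complex of the two partners at B3LYP-D3(BJ)/def2-SVP in the gas phase. Right beside it stands a barrier of 22.0 kcal/mol in electronic energy above the complex of the two partners at ωB97M-V/def2-TZVP//B3LYP-D3(BJ)/def2-SVP in the gas phase. How far have the two forming bonds come at that point? The two forming bonds have made 37% of their change in bond order at the transition state, on average: by that measure (under 40% early, over 60% late) it is early; where it lies on the way, in per cent of the stretch, is another measure. The path runs in one stage.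

Now look again at C3 with C2 and at S4 with N5. At 51% of the stretch of the path in which the bonds change the electronic energy at B3LYP-D3(BJ)/def2-SVP in the gas phase is 17.0 kcal/mol above the complex of the two partners, with C3-C2 at 1.94 Å (bond order 0.55), S4-N5 at 2.47 Å (0.44). At 51% of that stretch the path is not yet at its end: the energy there lies 34.6 kcal/mol above the minimum at the product end of the path. Over the whole step the calculation finds a reaction energy of -17.6 kcal/mol in electronic energy between the minima at the two ends of the path at B3LYP-D3(BJ)/def2-SVP in the gas phase. This step's reaction energy is better taken from ωB97M-V/def2-TZVP, which on the same geometries gives -28.4 kcal/mol.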